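`C[C:1]#[N+:4][S-:9].CC[CH:5]=[C:8](C)C>>CC[C@@H:5]1[S:9][N:4]=[C:1](C)[C:8]1(C)C`

`N#CC[C:1]#[N+:4][S-:9].CC[CH:5]=[C:8](C)C>>CC[C@H:5]1[S:9][N:4]=[C:1](CC#N)[C:8]1(C)C`

As drawn, from left to right, either reaction is a 1,3-dipolar cycloaddition of a nitrile sulfide to an alkene.

One change between the two drawings: the group on C1. In the methyl member it is a methyl group; in the cyanomethyl member it is a methylene carbon carrying a cyano group. Everything else is the same, so these notes cover both reactions at once.

The nitrile sulfide first. C1 is triple-bonded to N4, N4 has the formal plus charge, and S9, bonded to N4, has the formal minus charge. The partner in both members is one alkene: C5 and C8 share the double bond, C5 carries an ethyl group and one hydrogen, and C8 carries two methyl groups.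

Two bonds form, C1-C8 and S9-C5. C8-C5 drops to a single bond, and C1-N4 drops to a double bond. Nothing breaks in the drawing.

The changed group sits directly on C1, an atom that gains a bond. In the cyanomethyl member, the cyano group stands one carbon away from C1.

Each product is a five-membered ring with sulfur and nitrogen adjacent. Going round: S9, N4, C1, C8, C5, then back to S9. C1 keeps its group and is double-bonded to N4; C8 keeps its two methyl groups, and C5 its ethyl group.

Both levels use one set of geometries, optimised at B3LYP-D3(BJ)/def2-SVP; the numbers compared are electronic energies in the gas phase; for either member a barrier is the height above the separated molecules; two barriers that lie 1.0 kcal/mol or less apart count as too close to call.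

At B3LYP/def2-SVP, the methyl member has a barrier of 18.5 kcal/mol and the cyanomethyl member one of 15.2 kcal/mol: the cyanomethyl member has the lower barrier, by 3.3 kcal/mol.

At B3LYP-D3(BJ)/def2-SVP one finds a barrier of 7.9 kcal/mol for the methyl member and of 3.8 kcal/mol for the cyanomethyl member; the cyanomethyl member's is the lower by 4.1 kcal/mol.

The barriers move by -10.6 kcal/mol for the methyl member and by -11.4 kcal/mol for the cyanomethyl member between B3LYP/def2-SVP and B3LYP-D3(BJ)/def2-SVP; with its sign, as the cyanomethyl member's barrier less the methyl member's, the gap reads -3.3 kcal/mol and then -4.1 kcal/mol: a move of 0.8 kcal/mol.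

With 522 pairs of 364 reactions of this class counted, a single barrier moves by a median of 9.3 kcal/mol, the gap of a pair by a median of 0.6 kcal/mol, signs left aside; eight of ten gaps stay within 1.8 kcal/mol; of the 317 pairs whose gap is called at B3LYP/def2-SVP, the order at B3LYP-D3(BJ)/def2-SVP is the same in 227, the reverse in 8 and too close to call in 82; this pair is one of those counted.

When a further pair of the class is taken up, the gap at B3LYP/def2-SVP stands for the gap at B3LYP-D3(BJ)/def2-SVP, give or take 1.8 kcal/mol in eight cases of ten; a barrier by itself moves by 9.3 kcal/mol in the median, at least twice as far as a gap (0.6 kcal/mol); what is counted is what the change of level does to a pair's gap, not the error of either level.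

For this pair the gap's move is 0.8 kcal/mol: within the 1.8 kcal/mol that covers eight cases of ten; the cyanomethyl member has the lower barrier at B3LYP/def2-SVP and at B3LYP-D3(BJ)/def2-SVP alike: the order holds.

How often such an estimate holds was counted on some computed cases of the class; for further cases it may hold less often.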